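`C[C:9]#[N+:2][CH2-:7].C[C:8](C1CC1)=[CH2:1]`

The bonds to be made are C9-C8 and C7-C1, in the reaction `C[C:9]#[N+:2][CH2-:7].C[C:8](C1CC1)=[CH2:1]>>C[C:9]1=[N:2][CH2:7][CH2:1][C@:8]1(C)C1CC1`. The step drawn here, read from left to right, is a 1,3-dipolar cycloaddition of a nitrile ylide to an alkene. The nitrile ylide `[CH2-:7][N+:2]#[C:9]C` is an open chain: C9 bears a methyl group and a triple bond to N2, N2 carries the formal positive charge and a single bond to C7, and C7 is a methylene carbon with the formal negative charge. The alkene `[CH2:1]=[C:8](C)C1CC1` has a terminal methylene carbon, C1, double-bonded to C8, and C8 bears a methyl group and a cyclopropyl group. The new bond C9-C8 joins the methyl-bearing end of the ylide to the substituted alkene carbon, and the new bond C7-C1 joins the two methylene carbons. No drawn bond is gone outright: C8-C1 drops to a single bond, and the carbon-nitrogen triple bond of the ylide becomes a carbon-nitrogen double bond. The product `C[C:9]1=[N:2][CH2:7][CH2:1][C@:8]1(C)C1CC1` is a neutral five-membered ring of C9, N2, C7, C1 and C8, with both formal charges gone. In it C8 has four carbon neighbours and is drawn with one defined configuration, and C7 and C1 are adjacent ring methylene carbons. Electronic energies in the gas phase are used throughout; both levels are run on one set of geometries, from B3LYP-D3(BJ)/def2-SVP; a reaction energy is the difference between the separate, relaxed molecules of the two sides. For this step the calculation gives a reaction energy of -72.5 kcal/mol at M06-2X/def2-TZVP and of -76.4 kcal/mol at ωB97M-V/def2-TZVP: a shift of -3.9 kcal/mol. Within the class, over 262 counted steps, the shift has its median at -3.8 kcal/mol; -4.3 kcal/mol to -3.4 kcal/mol holds eight of ten; among those counted, this step lies inside that span. For a further step in this class, take 3.8 kcal/mol off the value at M06-2X/def2-TZVP, and the result estimates its reaction energy at ωB97M-V/def2-TZVP, usually to within 0.5 kcal/mol, as far as that span reaches from the median; the margin is on the shift between the two levels alone, not on how accurate either level is. Worked on this step, -72.5 kcal/mol less 3.8 kcal/mol makes -76.3 kcal/mol; the calculation at ωB97M-V/def2-TZVP has -76.4 kcal/mol, a gap of 0.1 kcal/mol, inside the margin.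

How often such an estimate holds was counted on some computed cases of the class; for further cases it may hold less often.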